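Start with the left-hand partner, `C[CH2:3][OH:9]`. What sits on C3? A methyl group, the oxygen O9, the hydrogen H3 and a second hydrogen. And on O9? H9 and C3. Now the right-hand partner, `CC(C)[N:4]=[CH2:7]`. What sits on N4? An isopropyl group, and a double bond to C7. And C7 itself? It is a methylene end, with nothing on it but its two hydrogens. Neither partner carries a ring, and neither carries a formal charge. Here is the whole step in one line: `C[CH2:3][OH:9].CC(C)[N:4]=[CH2:7]>>C[CH:3]=[O:9].CC(C)[NH:4][CH3:7]`. As drawn, from left to right, this step is an uncatalysed transfer of two hydrogens from an alcohol to an imine.

Now compare the two sides, atom by atom. Where does H3 end up? On C7, which did not hold it on the left. Where does H9 end up? On N4. H3-C7 and H9-N4 are the two bonds that form, and H3-C3 and O9-H9 are the two that break. What do the heavy atoms do? C3-O9 rises to a double bond, and C7-N4 drops to a single bond. On the right you have `C[CH:3]=[O:9]`, with C3 double-bonded to O9, and `[CH3:7][NH:4]C(C)C`, with N4 carrying the former H9 and C7 carrying the former H3.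

You now have four bonds to two hydrogens to watch, and you want to know what the calculation makes of them. Two conventions come in here. The level is B3LYP-D3(BJ)/def2-SVP in the gas phase, the energies are given in electronic energy and a barrier is counted from the complex of the two partners, unless something else is named. The charges are IAO charges and the bond orders are of Wiberg's kind, in the IAO basis.

Put your eye on H9, the hydrogen that O9 gives up, and on H3, the one that C3 gives up. What do the bonds to these two hydrogens look like at the point we begin with? 7% into the stretch of the path in which the bonds change, the electronic energy at B3LYP-D3(BJ)/def2-SVP in the gas phase stands at 14.2 kcal/mol above the complex of the two partners; H3-C7 is 1.92 Å long (bond order 0.06), H9-N4 is 1.61 Å long (0.16), H3-C3 is 1.11 Å long (0.89), O9-H9 is 0.99 Å long (0.71).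

Next, the top of the climb. Where does the transition state lie? The transition state lies at 47% of the stretch of the path in which the bonds change. How high does it stand? The calculation gives a barrier that comes to 30.4 kcal/mol in electronic energy above the complex of the two partners at B3LYP-D3(BJ)/def2-SVP in the gas phase. Beside it stands a barrier that comes to 37.4 kcal/mol in electronic energy above the complex of the two partners at ωB97M-V/def2-TZVP//B3LYP-D3(BJ)/def2-SVP in the gas phase. And how far have the four bonds moved there? The four forming and breaking bonds have made 49% of their change in bond order at the transition state, on average: by that measure (under 40% early, over 60% late) it is central; where it lies on the way, in per cent of the stretch, is another measure. Along the path the bonds change in one stage.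

Look again at H9 on O9 and N4, and at H3 on C3 and C7. 49% into the stretch of the path in which the bonds change, the electronic energy at B3LYP-D3(BJ)/def2-SVP in the gas phase stands at 30.3 kcal/mol above the complex of the two partners; H3-C7 is 1.51 Å long (bond order 0.36), H9-N4 is 1.12 Å long (0.63), H3-C3 is 1.29 Å long (0.56), O9-H9 is 1.40 Å long (0.26). At 49% of that stretch the path is not yet at its end: the energy there lies 32.2 kcal/mol above the minimum at the product end of the path. Next comes a reaction energy of -1.9 kcal/mol in electronic energy between the minima at the two ends of the path at B3LYP-D3(BJ)/def2-SVP in the gas phase.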